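Five reacting atoms form a ring at the saddle point of this step, and the drawing names them: `C/[N:4]=[N+:6](\C)[N-:2]c1cccc(F)c1.FC(F)(F)[C:5]#[CH:9]>>C[N:4]1[N:6](C)[N:2](c2cccc(F)c2)[CH:9]=[C:5]1C(F)(F)F`.

The step drawn here, read from left to right, is a 1,3-dipolar cycloaddition of an azimine to an alkyne.

Which atoms carry what? N4, N6 and N2 make up the chain of three nitrogens. N4 and N6 each bear a methyl group, and N2 bears the fluorophenyl ring. C5 bears the trifluoromethyl group, and C9 bears a hydrogen.

Which bonds change? N4-C5 and N2-C9 are the two new bonds. N4-N6 drops to a single bond, and C5-C9 drops to a double bond. In the drawn product, N4, N6, N2, C9 and C5 make up a five-membered ring.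

How high is the barrier on the way to that product, and how does the number differ from level to level? The saddle point and the minima on both sides were optimised at B3LYP-D3(BJ)/def2-SVP, and every other level here is a single point on those geometries. The level is B3LYP-D3(BJ)/def2-SVP in the gas phase and the energies are given in electronic energy, unless something else is named; a barrier is counted from the separated molecules. For the climb to the saddle point, the calculation finds a barrier in electronic energy above the separated molecules at B3LYP-D3(BJ)/def2-SVP in the gas phase that comes to 6.8 kcal/mol. Between the two sides of the step stands a reaction energy in electronic energy between the separate, relaxed molecules of the two sides at B3LYP-D3(BJ)/def2-SVP in the gas phase that comes to -63.8 kcal/mol.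

What does the dispersion term contribute? Take that term off the geometry's own level, and the step has a barrier in electronic energy above the separated molecules at B3LYP/def2-SVP//B3LYP-D3(BJ)/def2-SVP in the gas phase that comes to 16.0 kcal/mol. Its two sides are then separated by a reaction energy in electronic energy between the separate, relaxed molecules of the two sides at B3LYP/def2-SVP//B3LYP-D3(BJ)/def2-SVP in the gas phase that comes to -55.8 kcal/mol. At B3LYP-D3(BJ)/def2-SVP, in electronic energy, the D3(BJ) dispersion term lowers the barrier, counted from the separated molecules, by 9.2 kcal/mol.

What does a change of basis set do while the dispersion term stays in place? The new basis set gives the step a barrier in electronic energy above the separated molecules at B3LYP-D3(BJ)/6-31G(d)//B3LYP-D3(BJ)/def2-SVP in the gas phase that comes to 5.9 kcal/mol. Its two sides now stand apart by a reaction energy in electronic energy between the separate, relaxed molecules of the two sides at B3LYP-D3(BJ)/6-31G(d)//B3LYP-D3(BJ)/def2-SVP in the gas phase that comes to -62.2 kcal/mol. Going from B3LYP-D3(BJ)/def2-SVP to B3LYP-D3(BJ)/6-31G(d)//B3LYP-D3(BJ)/def2-SVP, in electronic energy in the gas phase, moves the barrier, counted from the separated molecules, by 0.9 kcal/mol, which counts as about the same.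

Three levels remain, and each differs from the geometry's own level in both functional and basis set. What does each of them give?

The first of the three brings a barrier in electronic energy above the separated molecules at PBE0-D3(BJ)/def2-TZVP//B3LYP-D3(BJ)/def2-SVP in the gas phase that comes to 9.9 kcal/mol. With it comes a reaction energy in electronic energy between the separate, relaxed molecules of the two sides at PBE0-D3(BJ)/def2-TZVP//B3LYP-D3(BJ)/def2-SVP in the gas phase that comes to -64.2 kcal/mol. Going from B3LYP-D3(BJ)/def2-SVP to PBE0-D3(BJ)/def2-TZVP//B3LYP-D3(BJ)/def2-SVP, in electronic energy in the gas phase, raises the barrier, counted from the separated molecules, by 3.1 kcal/mol.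

The second brings a barrier in electronic energy above the separated molecules at ωB97M-V/def2-TZVP//B3LYP-D3(BJ)/def2-SVP in the gas phase that comes to 10.4 kcal/mol. Beside it stands a reaction energy in electronic energy between the separate, relaxed molecules of the two sides at ωB97M-V/def2-TZVP//B3LYP-D3(BJ)/def2-SVP in the gas phase that comes to -64.0 kcal/mol. Going from B3LYP-D3(BJ)/def2-SVP to ωB97M-V/def2-TZVP//B3LYP-D3(BJ)/def2-SVP, in electronic energy in the gas phase, raises the barrier, counted from the separated molecules, by 3.6 kcal/mol.

The third brings a barrier in electronic energy above the separated molecules at ωB97X-D/def2-TZVP//B3LYP-D3(BJ)/def2-SVP in the gas phase that comes to 13.7 kcal/mol. Its partner for the whole step is a reaction energy in electronic energy between the separate, relaxed molecules of the two sides at ωB97X-D/def2-TZVP//B3LYP-D3(BJ)/def2-SVP in the gas phase that comes to -62.2 kcal/mol. Going from B3LYP-D3(BJ)/def2-SVP to ωB97X-D/def2-TZVP//B3LYP-D3(BJ)/def2-SVP, in electronic energy in the gas phase, raises the barrier, counted from the separated molecules, by 6.9 kcal/mol.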